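How high is the barrier when an amide turns about its nitrogen? Coordinates and energies come from OrbMol v2, a neural network potential. Start with the drawings, though, and read the moving part before touching any energy. Here is case A, `[C:2]([NH:7][c:5]1c(c([C@@]2(C)N/C(N(C3CCOCC3)C(C2)=O)=N\[H])ccc1)Cl)([c:6]1[cH:4]cccc1)=[O:1]`, and here is case B, `C(F)(F)(c1nn(-c2cc[c:13](cc2)[NH:8][C:10](=[O:9])c2[n:11]c[nH]c2)c(C(F)(F)F)c1)F`. Each shows a rotation around the carbon-nitrogen bond in an N-aryl amide.

What is alike: in both drawings the nitrogen carries a hydrogen, a carbonyl carbon and a carbon of a benzene ring. The labels line up, with O1, C2, N7, H7 and C5 in case A answering to O9, C10, N8, H8 and C13 in case B. What differs: in case A, C2 carries a benzene ring through C6, and the ring on N7 holds a chlorine on the carbon next to C5. The ring carbon beyond that chlorine carries a quaternary carbon of a further ring. In case B, C10 carries an imidazole ring, and N11 is bonded to the ring carbon that holds C10. The ring on N8 has hydrogens on both carbons beside C13, and a pyrazole nitrogen sits on the ring carbon opposite C13, with trifluoromethyl groups on that pyrazole.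

My reading order for each case: the oxygen's side first, then torsions, then bonds, then energy.

The side of O1 of case A is held by C5 in the form it leaves and by H7 in the form it reaches. At the transition state both groups on N7 of case A lean toward O1, one on each face of the carbonyl plane. The dihedral angle O1-C2-N7-H7 of case A reads 70° in the transition state, against about 170° in the form it leaves and about 5° in the form it reaches. At the transition state the torsion O1-C2-N7-C5 of case A comes to -63°; it is about 0° in the form it leaves and about -160° in the form it reaches. C5-N7 of case A turns as well on the way, and the group joined through C2-C6 of case A turns as well. The departure from flat about C2-C6 of case A goes from about 30° in the form it leaves to about 5° at the saddle point and to about 40° in the form it reaches. In the form it leaves C2-N7 of case A is 1.38 Å, at the saddle point 1.45 Å, in the form it reaches 1.38 Å. In the form it leaves the total of the bond angles around N7 of case A is 359°, at the transition state about 345°, in the form it reaches 358°. In the form it leaves C2-O1 of case A is 1.21 Å, at the transition state 1.20 Å, in the form it reaches 1.21 Å.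

Barriers start from the starting form, in gas-phase electronic energy. The profile tops out at a saddle point 12.7 kcal/mol above the start for case A. One starting conformer of each molecule was followed. End minus start of case A is 0.4 kcal/mol, too little to call one the lower.

Now the other drawing, in the same reading order. The side of O9 of case B is held by C13 in the form it leaves and by H8 in the form it reaches. N8-C13 of case B turns as well on the way. C10-N8 of case B goes from 1.37 Å in the form it leaves to 1.44 Å in the transition state and to 1.37 Å in the form it reaches. The extra label to track in this drawing is the imidazole nitrogen. The distance H8···N11 of case B moves from 2.2 Å through 2.9 Å in the transition structure to 3.9 Å. The energy profile gives a climb of 18.1 kcal/mol to the saddle point for case B. The end of case B lies 8.3 kcal/mol above the start. The potential was fitted to ωB97M-V in def2-TZVPD.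

Now put the drawings side by side. The barrier of case B is 5.4 kcal/mol higher than that of case A. Recall what each carries at the moving part: a chlorine beside C5 in case A, and N11 in the ring on C10 in case B. These are different molecules, so a gap in barrier need not come from the axis alone. One last line for the notes, about the paths themselves. One transition state was computed for each molecule, and others may exist.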